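I start with the step as drawn: `Brc1ccc([C:6]#[CH:3])cc1.C[B:7](C)[Cl:2]>>C[B:7](C)/[CH:3]=[C:6](/c1ccc(Br)cc1)[Cl:2]`.

The forecaster thought of boron first. It expected the empty p orbital on boron to engage the alkyne pi system before anything else happened.

The step drawn here, read from left to right, is a haloboration of an alkyne, boron and the halogen adding to one side over four centres. Partner A is `[CH:3]#[C:6]c1ccc(Br)cc1`, which bears C3 and C6, and partner B is `C[B:7](C)[Cl:2]`, which bears Cl2 and B7.

I read the atoms now. C3 is the terminal carbon and carries one hydrogen. C6 carries the aryl ring, and bromine stands para on that ring. Partner A has one six-membered ring. In partner B, B7 carries two methyl groups and Cl2. Two bonds form and one breaks: C3-B7 and C6-Cl2 form, and B7-Cl2 breaks. C3-C6 drops to a double bond. That is my list, and I keep it.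

Now the forecaster's reasoning on the barrier. The forecaster reasoned that positive charge would build on C6 as C3-B7 developed. It expected the aryl ring to spread that charge, and that should ease the climb. The bromine should weaken this help slightly. The forecaster argued that the two methyl groups would make boron a weaker Lewis acid. It thought that the chlorine would be held more tightly. The forecaster inferred a figure for the barrier from these effects.

Next, the forecaster's geometry. The forecaster reasoned that boron-carbon bonding would lead the event. It expected C3-B7 to be largely formed and still longer than the final bond. The forecaster pictured B7-Cl2 as stretched and unbroken. It expected the chlorine to begin bridging toward C6. The forecaster concluded that the transition state would be central on the path.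

I close the forecast there and open the calculation. I take the geometry before any energy, one bond at a time.

The new bond to boron comes first for me. I note a C3-B7 distance of 1.56 Å at the product end of the path. The optimised saddle point has a C3-B7 distance of 1.66 Å at the transition state. The forecast of 1.95 Å for C3-B7 came out 0.29 Å too long.

Now the bond that breaks. I begin from a B7-Cl2 distance of 1.79 Å at the reactant end of the path. The optimised saddle point has a B7-Cl2 distance of 2.05 Å at the transition state. The forecast of 2.15 Å for B7-Cl2 came out 0.10 Å too long, which counts as a hit.

That leaves the chlorine and its new carbon. I read a C6-Cl2 distance of 2.48 Å. The finished bond has a C6-Cl2 distance of 1.76 Å at the product end of the path.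

Lengths are one measure. I want a second one, so I turn to bond orders. Bond orders are Wiberg bond orders in the IAO basis and charges are IAO charges, at B3LYP-D3(BJ)/def2-SVP. The two forming bonds come as C3-B7 with a bond order of 0.75 at the transition state and C6-Cl2 with a bond order of 0.23. The breaking bond and the carbon-carbon bond come as B7-Cl2 with a bond order of 0.69 and C3-C6 with a bond order of 2.10.

How far has each bond come? C3-B7 stands at 71% of its change in bond order. B7-Cl2 stands at 42% of its change in bond order. C6-Cl2 stands at 23% of its change in bond order. On average the three forming and breaking bonds stand at 45% of their change in bond order. The calculation also reports a synchronicity of 0.72 at the transition state. The blind forecast that the transition state would be central holds: this is a central transition state.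

Which orbital pair stands closer? The gap from the HOMO of partner A to the LUMO of partner B at B3LYP-D3(BJ)/def2-SVP, 5.8 eV, is smaller than the gap from the HOMO of partner B to the LUMO of partner A at B3LYP-D3(BJ)/def2-SVP, 6.4 eV.

Now I need energies. Energies are given in electronic energy at ωB97M-V/def2-TZVP//B3LYP-D3(BJ)/def2-SVP in the gas phase, unless something else is named, and a barrier is counted from the complex of the two partners. What does it cost to bend each partner into shape? The electronic distortion energy of partner B at B3LYP-D3(BJ)/def2-SVP in the gas phase, 31.0 kcal/mol, is larger than that of partner A, 18.9 kcal/mol. I set that against the attraction between them. The 18.9 kcal/mol of electronic energy to distort partner A, the 31.0 kcal/mol of electronic energy to distort partner B and the electronic interaction energy of -38.8 kcal/mol between them add up to the barrier of 11.1 kcal/mol in electronic energy above the separated molecules at B3LYP-D3(BJ)/def2-SVP in the gas phase.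

Does a continuum medium change the climb? Going from the gas phase to the SMD (solvation model based on density) continuum model of toluene at B3LYP-D3(BJ)/def2-SVP, in electronic energy, lowers the barrier, counted from the separated molecules, by 1.2 kcal/mol. Going from the gas phase to the SMD (solvation model based on density) continuum model of acetonitrile at B3LYP-D3(BJ)/def2-SVP, in electronic energy, lowers the barrier, counted from the separated molecules, by 2.4 kcal/mol.

Then the step as a whole. The calculation yields a reaction energy in electronic energy between the minima at the two ends of the path at ωB97M-V/def2-TZVP//B3LYP-D3(BJ)/def2-SVP in the gas phase that comes to -6.6 kcal/mol.

One question is left, and it is how high the climb stands. The computed answer is a barrier of 20.2 kcal/mol in electronic energy above the complex of the two partners at ωB97M-V/def2-TZVP//B3LYP-D3(BJ)/def2-SVP in the gas phase. The blind forecast of 22.0 kcal/mol for the barrier in electronic energy above the complex of the two partners at ωB97M-V/def2-TZVP//B3LYP-D3(BJ)/def2-SVP in the gas phase came out 1.8 kcal/mol too high, which counts as a hit.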